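`Fc1cc(F)cc(/[C:1]([CH:6]=[CH2:5])=[CH:7]/[CH:10]=[CH:2]\[CH3:9])c1>>Fc1cc(F)cc([C:1](=[CH:6]/[CH3:5])/[CH:7]=[CH:10]\[CH:2]=[CH2:9])c1`

`CCOC(=O)/[C:1]([CH:6]=[CH2:5])=[CH:7]/[CH:10]=[CH:2]\[CH3:9]>>CCOC(=O)[C:1](=[CH:6]/[CH3:5])/[CH:7]=[CH:10]\[CH:2]=[CH2:9]`

Each of the two reactions drawn here, read from left to right, is a [1,7]-sigmatropic hydrogen shift.

The 3,5-difluorophenyl member and the ethoxycarbonyl member share one reacting skeleton: an open chain of seven carbons, running C5, C6, C1, C7, C10, C2, C9. Double bonds are drawn at C6-C5, C7-C1 and C2-C10, and C9 is the carbon of a methyl group at one end of the chain, while C5 is a methylene end at the other. In both reactions the hydrogen H9 passes from one end of the chain to the other: H9-C9 breaks and H9-C5 forms. Along the chain, C9-C2 rises to a double bond, C10-C7 rises to a double bond and C1-C6 rises to a double bond. C2-C10, C7-C1 and C6-C5 each drop to a single bond.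

The one group that is changed sits on C1. In the 3,5-difluorophenyl member it is a six-membered carbon ring with two fluorine atoms, joined to C1 through a ring carbon. In the ethoxycarbonyl member it is an ester group, joined to C1 through its carbonyl carbon, with an ethyl group on the single-bonded oxygen. C1 is two bonds from C5, the carbon that receives H9, and four bonds from C9, the carbon that gives it up.

Each product is again an open chain of seven carbons with three double bonds, now at C1-C6, C10-C7 and C9-C2. In it C5 is the carbon of a methyl group and C9 is a methylene end.

For either member a barrier is the height above the reactant at its lowest located minimum; no structure is optimised anew for the other kind of energy: geometries and harmonic frequencies are those of B3LYP-D3(BJ)/def2-SVP; the numbers compared are barriers at B3LYP-D3(BJ)/def2-SVP in the gas phase; a gap is called only where it is larger than 1.0 kcal/mol; zero-point-corrected means that the zero-point energy of the harmonic vibrations is added to the electronic energy.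

In electronic energy one finds a barrier of 21.7 kcal/mol for the 3,5-difluorophenyl member and of 20.7 kcal/mol for the ethoxycarbonyl member: the two lie 1.0 kcal/mol apart, too close to call.

The 3,5-difluorophenyl member's barrier stands at 19.4 kcal/mol and the ethoxycarbonyl member's at 18.3 kcal/mol in the zero-point-corrected energy; the ethoxycarbonyl member's is the lower by 1.1 kcal/mol.

Between electronic energy and the zero-point-corrected energy the two barriers move by -2.3 kcal/mol (the 3,5-difluorophenyl member) and -2.4 kcal/mol (the ethoxycarbonyl member); the ethoxycarbonyl member's barrier less the 3,5-difluorophenyl member's makes a gap of -1.0 kcal/mol before the change and of -1.1 kcal/mol after, a move of 0.1 kcal/mol.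

For the 164 pairs counted in this class, which 66 reactions make up, a single barrier moves by a median of 2.6 kcal/mol, the gap of a pair by a median of 0.1 kcal/mol, signs left aside; eight of ten gaps stay within 0.2 kcal/mol; the order that is called in electronic energy, in 102 pairs, stands in the zero-point-corrected energy in 97, is turned round in none and is too close to call in 5; the count takes in this pair too.

If a further pair of this class is in question, the estimate of the gap in the zero-point-corrected energy is the gap in electronic energy, to within 0.2 kcal/mol in eight cases of ten; against a gap's 0.1 kcal/mol, a barrier's own median move is 2.6 kcal/mol: twice as much or more; these numbers leave aside how near the harmonic treatment comes to the truth.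

Here the gap moves by 0.1 kcal/mol, which is within the allowance of 0.2 kcal/mol; in electronic energy the two are too close to call; in the zero-point-corrected energy the ethoxycarbonyl member has the lower barrier.

How often such an estimate holds was counted on some computed cases of the class; for further cases it may hold less often.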